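`[H]/N=[C:4](/C)[C@H:7](O)[C:5](O)=[O:6]`

Four atoms make up the ring at the saddle point in which the bonds change, C4, C7, C5 and O6, in this step: `[H]/N=[C:4](/C)[C@H:7](O)[C:5](O)=[O:6]>>[H]/N=[C:4](/C)[O:6]/[C:5](O)=[CH:7]/O`. A carbon-oxygen bond forms, a carbon-carbon bond breaks, a carbon-carbon single bond becomes a double bond and a carbon-oxygen double bond becomes a single bond: this pattern the step shares with the other members of its class, steps that start from one molecule, all from two public data sets, all recomputed at one level. The sorting looks at the changing bonds and at which of them share an atom, at nothing beyond in the molecule; the members hold up to 10 non-hydrogen atoms. The reactant is an open-chain carboxylic acid that also bears an imine and an alcohol group. C5 is the acid carbon: it carries a hydroxyl group and the doubly bonded O6. Its neighbour C7 is a stereocentre, drawn with one hydrogen and one hydroxyl group, and it is bonded to both C5 and C4. C4 is the imine carbon, with a methyl group and a double bond to a nitrogen that carries one hydrogen. O6 and C4 have no bond in the reactant; C5 and C7 lie between them on the chain. In the step, C4 forms a new bond to O6, and C7-C4 breaks. C7-C5 rises to a double bond, and C5-O6 drops to a single bond. The product is an open-chain imidate in which O6 links C4 to C5. C5 now bears O6, its hydroxyl group and the double bond to C7, so both ends of that new double bond carry a hydroxyl group, and the stereocentre at C7 is gone. Both barriers count from the minimum at the reactant end of the path, at B3LYP-D3(BJ)/def2-SVP in the gas phase, with geometries and harmonic frequencies of that level; in this class one molecule passes through the saddle point. Vibrations keep half a quantum each even at absolute zero: the zero-point energy; its change on the way to the saddle point goes into the barrier. In electronic energy the barrier is 67.9 kcal/mol, with zero-point energy 65.1 kcal/mol: this step's correction comes to -2.8 kcal/mol. 244 of this class's steps give a median correction of -2.4 kcal/mol; their middle four fifths span -3.3 kcal/mol to -1.3 kcal/mol; the step told here lies inside that range. With 2.4 kcal/mol taken off, the electronic barrier met the barrier with zero-point energy within 1.1 kcal/mol in at least four of five counted steps; the same serves for a further step of the class. Checked on this step itself: 65.5 kcal/mol from the rule, 65.1 kcal/mol from the calculation, a distance of 0.4 kcal/mol, inside the margin.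

How often such an estimate holds was counted on some computed cases of the class; for further cases it may hold less often.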